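The diene `CO[C:5](=[CH2:9])[CH2:4][CH2:1][C:8](C(F)(F)F)=[CH2:3]` carries a methoxy group on C5 and a trifluoromethyl group on C8. Each of these two carbons also bears a methylene end through a double bond, C9 on C5 and C3 on C8, while C4 and C1 form the chain between them. The step as drawn is `CO[C:5](=[CH2:9])[CH2:4][CH2:1][C:8](C(F)(F)F)=[CH2:3]>>CO[C:5]([CH2:9][CH2:3][C:8](C(F)(F)F)=[CH2:1])=[CH2:4]`. C9-C3 forms and C4-C1 breaks; C5-C4 rises to a double bond, C1-C8 rises to a double bond, C9-C5 drops to a single bond and C8-C3 drops to a single bond. As drawn, from left to right, this step is a Cope rearrangement. The molecules on the two sides of this step are the same, though atoms have changed places: the step is degenerate. The transition state on this path is a boat: the six atoms of the ring in which the bonds form and break lie roughly as in the boat form of cyclohexane.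

The forecaster reasoned that the two allylic fragments lie eclipsed in a boat, and it expected this to raise the barrier relative to a chair. The forecaster mistakenly took both substituents to stabilise radical-like character on C5 and C8, though only the methoxy group is a radical stabiliser, and on that premise it expected the barrier to fall below that of the unsubstituted diene. The forecaster reasoned that both alkenes return with the chain atoms exchanged, and it expected no net energy change. Any residual from a product conformer above the lowest one should be negligible.

How high is the saddle point, and from where is it counted? The level is ωB97M-V/def2-TZVP//B3LYP-D3(BJ)/def2-SVP in the gas phase, the energies are given in electronic energy and a barrier is counted from the reactant at its lowest located minimum, unless something else is named. The boat saddle point carries a barrier that comes to 43.7 kcal/mol above the reactant at its lowest located minimum, in electronic energy at ωB97M-V/def2-TZVP//B3LYP-D3(BJ)/def2-SVP in the gas phase. Concerning the height of this saddle point, the blind forecast of 37.0 kcal/mol for the barrier in electronic energy above the reactant at its lowest located minimum at ωB97M-V/def2-TZVP//B3LYP-D3(BJ)/def2-SVP in the gas phase proved 6.7 kcal/mol too low. A second starting point lies at the reactant end of the path itself. From there, the same saddle point carries a barrier that comes to 38.5 kcal/mol above the minimum at the reactant end of the path, in electronic energy at ωB97M-V/def2-TZVP//B3LYP-D3(BJ)/def2-SVP in the gas phase.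

The geometries can stay as they are while the level of theory is varied. The barrier in electronic energy above the reactant at its lowest located minimum in the gas phase, always with the saddle point and the minima on both sides as optimised at B3LYP-D3(BJ)/def2-SVP, comes to 37.8 kcal/mol at B3LYP-D3(BJ)/def2-SVP, 37.2 kcal/mol at B3LYP-D3(BJ)/6-31G(d), 41.4 kcal/mol at M06-2X/6-311+G(d,p), 42.3 kcal/mol at M06-2X/def2-TZVP and 43.7 kcal/mol at ωB97M-V/def2-TZVP. Three shifts stand against the level of the geometries. Going from B3LYP-D3(BJ)/def2-SVP to B3LYP-D3(BJ)/6-31G(d)//B3LYP-D3(BJ)/def2-SVP, in electronic energy in the gas phase, moves the barrier, counted from the reactant at its lowest located minimum, by 0.6 kcal/mol: the two values count as about the same. Going from B3LYP-D3(BJ)/def2-SVP to M06-2X/6-311+G(d,p)//B3LYP-D3(BJ)/def2-SVP, in electronic energy in the gas phase, raises the barrier, counted from the reactant at its lowest located minimum, by 3.6 kcal/mol. Going from B3LYP-D3(BJ)/def2-SVP to M06-2X/def2-TZVP//B3LYP-D3(BJ)/def2-SVP, in electronic energy in the gas phase, raises the barrier, counted from the reactant at its lowest located minimum, by 4.5 kcal/mol.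

The step closes with a 0.0 kcal/mol reaction energy between the reactant and the product, each at its lowest located minimum, in electronic energy at ωB97M-V/def2-TZVP//B3LYP-D3(BJ)/def2-SVP in the gas phase. The blind forecast of 0.0 kcal/mol for the reaction energy in electronic energy between the reactant and the product, each at its lowest located minimum at ωB97M-V/def2-TZVP//B3LYP-D3(BJ)/def2-SVP in the gas phase proved exactly right, which counts as a hit. The path itself ends in a -4.9 kcal/mol reaction energy between the minima at the two ends of the path, in electronic energy at ωB97M-V/def2-TZVP//B3LYP-D3(BJ)/def2-SVP in the gas phase. The calculation also gives a -5.5 kcal/mol reaction energy between the minima at the two ends of the path, in electronic energy at B3LYP-D3(BJ)/def2-SVP in the gas phase.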